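The alkyne `FC(F)(F)c1ccc([C:1]#[CH:9])cc1` is terminal: C9 carries one hydrogen, and C1 carries a benzene ring with a trifluoromethyl group para to C1. The partner `C[S:2][OH:4]` is methanesulfenic acid, in which S2 carries a methyl group and O4, and O4 carries H4. The whole change as drawn is `FC(F)(F)c1ccc([C:1]#[CH:9])cc1.C[S:2][OH:4]>>C[S@:2](/[CH:9]=[CH:1]/c1ccc(C(F)(F)F)cc1)=[O:4]`. As drawn, from left to right, this step is a syn addition of a sulfenic acid to an alkyne over five centres, giving the vinyl sulfoxide.

Reading the drawing, two bonds form and one breaks, all in the same step. The O4-H4 bond breaks, and H4 goes to C1, the ring-bearing carbon of the alkyne, where the C1-H4 bond forms. The C9-S2 bond forms at the terminal carbon, joining the sulfur of the acid to the end of the alkyne that carries the hydrogen.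

In the product `C[S@@:2](=[O:4])/[CH:9]=[CH:1]/c1ccc(C(F)(F)F)cc1`, C1-C9 is drawn as a double bond where the alkyne has a triple bond. C1 now bears the former H4 and the ring, and C9 bears S2 and its own hydrogen. S2 now bears the methyl group, C9 and O4, and the sulfur-oxygen bond, drawn single in the acid, is drawn double here. The drawing places S2 and the ring on opposite sides of the C1-C9 double bond, and S2 is drawn as a stereocentre.

Geometries from B3LYP-D3(BJ)/def2-SVP; on them electronic energies in the gas phase, barriers from the separated molecules. +1.6 kcal/mol: by so much this step's barrier moves from B3LYP-D3(BJ)/def2-SVP, 9.1 kcal/mol, to B3LYP-D3(BJ)/def2-TZVP, 10.7 kcal/mol. In its class the 338 steps computed alike have a median move of +1.7 kcal/mol; eight of ten moves range from +1.2 kcal/mol to +2.8 kcal/mol: this step lies inside that span. The B3LYP-D3(BJ)/def2-TZVP barrier of a next step computed alike is estimated from its B3LYP-D3(BJ)/def2-SVP barrier by adding the class's median, and 1.1 kcal/mol is the allowance: the sum lay that near in eight of ten or more of the steps counted. If nothing is added, this step's barrier at B3LYP-D3(BJ)/def2-SVP is 1.6 kcal/mol off the one at B3LYP-D3(BJ)/def2-TZVP; the sum with the median is 10.8 kcal/mol, 0.1 kcal/mol the distance left: within the allowance. This step is one of the 338 steps counted.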